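The step is drawn as `[Pd:1]([Br:6])([C@@H:2]([CH2:4]c1ccccc1NC1=CC[C@@H](n2c(c(C(O)=O)cnc21)=O)C)C(OC)=O)<-[C:3]1N(C(C)C)C=CN1C(C)C>>[PdH:1]<-1([Br:6])(<-[CH:2](C(OC)=O)=[CH:4]1c1c(NC2c3n([C@@H](C)CC=2)c(c(C(O)=O)cn3)=O)cccc1)<-[C:3]1N(C=CN1C(C)C)C(C)C`. From the far end of the drawing, a fused pair of six-membered rings carries a carboxylic acid group, a ring carbonyl and a methyl group. A ring carbon of this pair bears an amine nitrogen that leads to a benzene ring, and the neighbouring carbon of that benzene ring bears C4. C4 holds H4 and is bonded to C2, the carbon with the methyl ester, and C2 is bonded to Pd1. What happens here is a beta-hydride elimination at palladium. Arrows in the drawing mark ligand atoms that lend electrons to the metal, and arrows from neighbouring carbons stand together for one side-on hold. In the starting complex Pd1 carries a diisopropyl imidazolylidene carbene and bromide. At the start H4 and C4 are held by Pd1 in an agostic contact that is not drawn. In the drawing Pd1-H4 forms while C4-H4 breaks; C4 joins Pd1 as part of the bound alkene. The source of both geometries and energies is a neural network potential named OrbMol v2.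

A blind forecast, given a note on the starting form, the drawing and the kind of step but no number, reasoned as follows. It took H4 to be already touching Pd1, so that opening a site and rotating the chain were already paid for, and only a short slide of H4 from C4 to Pd1 remained, which promised a small barrier. It counted the ester on C2 as strengthening the bond from C2 to Pd1, the carbon being stabilised like an enolate, and it counted benzylic C4 as weakening C4-H4 and giving a conjugated alkene. It reasoned that this electron-poor, aryl-bearing alkene would accept back-donation from the electron-rich metal, aided by the carbene. It placed the incoming hydride opposite bromide, a favourable seat for a strong donor, and the alkene opposite the carbene, a less comfortable one, with the aryl and isopropyl groups adding some strain. On that balance it judged the step mildly uphill, and hence the saddle point late and near the product. It pictured the bond from Pd1 to H4 as almost a finished hydride bond and C4-H4 as well stretched.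

The calculation located both minima and the transition state between them. At the start C2 stands across Pd1 from C3, at the end the former H4 from Br6, and no rearranged form was calculated. At the end the two groups on the bound alkene stand on opposite sides of the double bond. C4-H4 runs from 1.23 Å in the first minimum to 1.66 Å at the transition state, and the guess for C4-H4 in the transition structure, 1.50 Å, was 0.16 Å too short. Pd1-H4 goes from 1.56 Å in the transition structure to 1.53 Å in the second minimum, and for Pd1-H4 in the transition structure the guess came to 1.60 Å, 0.04 Å too long. In the first minimum Pd1-C4 is 2.27 Å, at the saddle point 2.23 Å. Pd1-C2 runs from 2.04 Å through 2.13 Å in the transition state to 2.26 Å. C2-C4 measures 1.41 Å at the transition state, against 1.47 Å in the first minimum and 1.37 Å in the second minimum. Pd1-Br6 reads 2.50 Å at the saddle, against 2.45 Å in the first minimum and 2.55 Å in the second minimum. Pd1-C3 is 2.04 Å in the transition structure, against 2.08 Å in the first minimum and 1.99 Å in the second minimum.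

OrbMol v2 imitates ωB97M-V/def2-TZVPD, and a small network taught at this level on like steps corrected the electronic energies. The electronic energies include no zero-point energy, while a hydrogen moves in this step. The zero is the first minimum, in gas-phase electronic energy. The calculation yields a barrier of 2.1 kcal/mol. The path started from a single starting conformer. For the barrier the forecast stood at 6.0 kcal/mol, 3.9 kcal/mol too high. Counted from the start, the final form is 2.0 kcal/mol lower. On end minus start the forecaster offered 3.0 kcal/mol, which is 5.0 kcal/mol too high. In one direction, forward or back, the barrier is near the error of the method.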